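Student: Which bonds change when this cyclobutenone reacts, and what barrier does the step have?

Tutor: Read the groups off the drawing, `C[C:5]1=[C:2](C)[C@@H:8](O)[C:9]1=O>>C[C:5](=[C:9]=O)/[C:2](C)=[CH:8]/O`: C5 and C2 each carry a methyl group, C8 carries a hydroxyl group and a hydrogen, and C9 carries the carbonyl oxygen. A carbon-carbon bond breaks, two carbon-carbon single bonds become double bonds and a carbon-carbon double bond becomes a single bond: this step and the other members of its class, steps that start from one molecule, taken from a public data set and computed anew, share this pattern of bonds. In the steps of one class the same bonds change and the same ones share an atom; the members have at most 10 non-hydrogen atoms.

Now to the molecules. The reactant is a four-membered carbon ring made of C5, C2, C8 and C9, with a double bond between C5 and C2. C8 is a stereocentre. The bond that breaks is C8-C9, the single bond between the hydroxyl-bearing carbon and the carbonyl carbon, and the ring opens there. C8-C2 rises to a double bond. C2-C5 drops to a single bond. C9-C5 rises to a double bond. The product is an open chain: C9 now carries its oxygen and C5 through two double bonds, a ketene, and C8 is an enol carbon, with its hydroxyl group on the new double bond to C2.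

The two barriers told here count from the minimum at the reactant end of the path; in this class one molecule passes through the saddle point; all at B3LYP-D3(BJ)/def2-SVP in the gas phase, the geometries and harmonic frequencies too. At absolute zero the vibrations still hold energy, the zero-point energy; its change up to the saddle point corrects the electronic barrier. The electronic barrier of this step, 23.6 kcal/mol, becomes 22.1 kcal/mol with zero-point energy: the correction amounts to -1.5 kcal/mol. -1.6 kcal/mol is the median correction over 35 of the class's steps, and -2.1 kcal/mol to -1.2 kcal/mol holds four in five of them; the step told here lies inside that range. To estimate a further step of this class, take 1.6 kcal/mol off its electronic barrier and expect to be within 0.5 kcal/mol, as for at least four in five counted steps. What the median correction gives here, 22.0 kcal/mol, misses the computed 22.1 kcal/mol by 0.1 kcal/mol: inside the margin.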